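Let's put the bonds on the board, with labels on the atoms: `O=[c:9]1[o:7][n:8][c:5](-[c:1]2ccc(OC(F)(F)F)nc2)[o:3]1>>O=[C:9]=[O:7].FC(F)(F)Oc1cc[c:1]([N:8]=[C:5]=[O:3])cn1`. One bond forms, C1-N8. Three break: C1-C5, N8-O7 and C9-O3. Now let's read the left side slowly. The reactant holds a five-membered ring of two carbons, two oxygens and one nitrogen, and a pyridine ring bearing a trifluoromethoxy group hangs from it. C1 is bonded to C5 on the left side and to N8 on the right side. C9 ends up in carbon dioxide with O7, while N8, C5 and O3 stay on the pyridine ring. C5-O3 rises to a double bond, and O7-C9 rises to a double bond.

The step drawn here, read from left to right, is a loss of carbon dioxide from a dioxazolone to an isocyanate (the Lossen type).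

What does it cost to reach the saddle point? From which point do we count that cost? How far does the number move when we change the level, and when we surround the molecule with a continuum?

The reactant is a single molecule. Let us fix our terms: what follows is electronic energy at ωB97M-V/def2-TZVP on geometries from B3LYP-D3(BJ)/def2-SVP in the gas phase wherever nothing else is named, with each barrier counted from the reactant at its lowest located minimum. For the saddle point of this step we write down a barrier in electronic energy above the reactant at its lowest located minimum at ωB97M-V/def2-TZVP//B3LYP-D3(BJ)/def2-SVP in the gas phase that comes to 44.4 kcal/mol.

The path itself begins at a minimum, and that minimum is a starting point of its own. From this zero the same saddle point carries a barrier in electronic energy above the minimum at the reactant end of the path at ωB97M-V/def2-TZVP//B3LYP-D3(BJ)/def2-SVP in the gas phase that comes to 44.0 kcal/mol.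

Now we leave the structures alone and vary the method. Keeping the structures of the saddle point and of the minima on both sides as B3LYP-D3(BJ)/def2-SVP gave them, the barrier in electronic energy above the reactant at its lowest located minimum in the gas phase is 41.9 kcal/mol at B3LYP-D3(BJ)/def2-SVP, 37.6 kcal/mol at B3LYP-D3(BJ)/def2-TZVP, 49.4 kcal/mol at PBE0-D3(BJ)/def2-SVP, 45.3 kcal/mol at ωB97X-D/def2-TZVP and 44.4 kcal/mol at ωB97M-V/def2-TZVP. How far does each method stand from the one that made the geometries? Set against B3LYP-D3(BJ)/def2-SVP, B3LYP-D3(BJ)/def2-TZVP//B3LYP-D3(BJ)/def2-SVP lowers the barrier, counted from the reactant at its lowest located minimum, by 4.3 kcal/mol, both in electronic energy in the gas phase. Next on the board, set against B3LYP-D3(BJ)/def2-SVP, PBE0-D3(BJ)/def2-SVP//B3LYP-D3(BJ)/def2-SVP raises the barrier, counted from the reactant at its lowest located minimum, by 7.5 kcal/mol, both in electronic energy in the gas phase. And for the remaining method, set against B3LYP-D3(BJ)/def2-SVP, ωB97X-D/def2-TZVP//B3LYP-D3(BJ)/def2-SVP raises the barrier, counted from the reactant at its lowest located minimum, by 3.4 kcal/mol, both in electronic energy in the gas phase.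

Last come the continuum models, two for each of two media. Going from the gas phase to a conductor-like polarizable continuum model of acetonitrile at B3LYP-D3(BJ)/def2-SVP, in electronic energy, moves the barrier, counted from the reactant at its lowest located minimum, by 0.1 kcal/mol, which counts as about the same. With the second model, going from the gas phase to the SMD (solvation model based on density) continuum model of acetonitrile at B3LYP-D3(BJ)/def2-SVP, in electronic energy, moves the barrier, counted from the reactant at its lowest located minimum, by 0.0 kcal/mol, which counts as about the same. Turning to the other medium, going from the gas phase to a conductor-like polarizable continuum model of toluene at B3LYP-D3(BJ)/def2-SVP, in electronic energy, moves the barrier, counted from the reactant at its lowest located minimum, by 0.0 kcal/mol, which counts as about the same. Its second model completes the set: going from the gas phase to the SMD (solvation model based on density) continuum model of toluene at B3LYP-D3(BJ)/def2-SVP, in electronic energy, moves the barrier, counted from the reactant at its lowest located minimum, by 0.1 kcal/mol, which counts as about the same.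

Where does the step lead us? The path ends with a reaction energy of -46.6 kcal/mol in electronic energy between the minima at the two ends of the path at B3LYP-D3(BJ)/def2-SVP in the gas phase. The step also shows a reaction energy of -41.2 kcal/mol in electronic energy between the minima at the two ends of the path at ωB97M-V/def2-TZVP//B3LYP-D3(BJ)/def2-SVP in the gas phase.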